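The reaction as drawn is `C(O[C@@H](C)[CH2:4]Oc1ccccc1)(N(c1ccccc1)C(=O)COc1ccccc1)=S.[N:5]1(C(=O)c2c(cccc2)C1=O)[O:2]>>O(c1ccccc1)CC(N(c1ccccc1)C(=S)O[C@@H](C)[CH:4]Oc1ccccc1)=O.c1ccc2c(c1)C([N:5]([OH:2])C2=O)=O`. In the substrate, C4 is a methylene carbon bearing the phenoxy oxygen, and its neighbour carries the oxygen of the thiocarbamate group. In the phthalimide oxyl, O2 is bonded to the ring nitrogen N5. On the right of the arrow, the former H4 sits on O2, and C4 bears one hydrogen and the radical. The C4-H4 bond breaks and the H4-O2 bond forms. The reaction is a hydrogen atom transfer to the phthalimide N-oxyl radical.

The forecaster was shown the drawings, the changing bonds, the method and the questions, and no number. The forecaster reasoned that the lone pair on the ether oxygen would stabilise the developing radical at C4 and weaken the carbon-hydrogen bond somewhat. That help should be partly lost because the oxygen would also share its lone pair with the phenyl ring. The neighbouring thiocarbamate oxygen was thought to disfavour slightly a polar transition state with some positive character on C4. The forecaster judged the new oxygen-hydrogen bond to be weaker than the bond broken. The step should then be mildly endothermic, and the transition state should have H4 nearer O2 than C4. The carbon-hydrogen bond should be stretched there, and the forming oxygen-hydrogen bond should stay above its equilibrium length. The forecaster expected contacts between the aromatic rings or thiocarbonyl group of the substrate and the phthalimide ring to bind the partners well. Some of that contact should be lost at the transition state, which would push the barrier up. The forecaster concluded that an intrinsic barrier, the mild endothermicity and this lost contact would fix the height of the barrier.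

For the energies, values are gas-phase electronic energy, counted from the two partners' complex. Both geometries and energies stem from a neural network potential, OrbMol v2. The potential imitates ωB97M-V with def2-TZVPD. Each electronic energy includes a correction from a small network trained on similar steps at the potential's target DFT level. The step carries an energy of reaction of 10.2 kcal/mol from the first minimum to the last, with the products still together as one complex. The calculation arrives at a barrier of 26.0 kcal/mol; the blind forecast of 16.5 kcal/mol for the barrier turned out 9.5 kcal/mol too low. Just one starting conformer and arrangement of the partners was followed.

In the geometries, the oxyl unit shows an N5-O2 distance of 1.25 Å at the path's reactant end, N5-O2 at 1.33 Å in the transition structure and N5-O2 at 1.36 Å at the product end. On the carbon side, the optimised structures have C4-H4 measuring 1.09 Å in the path's first minimum and C4-H4 at 1.33 Å in the transition structure. The guess of 1.31 Å for C4-H4 lay 0.02 Å too short. On the oxygen side, the computed structures have an H4-O2 length of 0.98 Å at the product end of the path and H4-O2 at 1.22 Å at the saddle point. The guess of 1.20 Å for H4-O2 proved 0.02 Å too short. Zero-point energy is missing from the electronic energies, and a hydrogen moves in this step. The drawing leaves out a hydrogen bond from the former H4 to a bridging oxygen (two bonds from C4), present at the end.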